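`C/[CH:9]=[CH:8]/[CH:7]=[CH:6]/Cl.N#C[C:4]#[CH:2]`

Two bonds have to be made, C9-C4 and C6-C2, and the reaction as drawn is `C/[CH:9]=[CH:8]/[CH:7]=[CH:6]/Cl.N#C[C:4]#[CH:2]>>C[C@@H:9]1[CH:8]=[CH:7][C@H:6](Cl)[CH:2]=[C:4]1C#N`. As drawn, from left to right, this step is a Diels-Alder reaction with an alkyne as the dienophile. The diene `C/[CH:9]=[CH:8]/[CH:7]=[CH:6]/Cl` is an open chain of four unsaturated carbons, C9, C8, C7 and C6, with the double bonds C9-C8 and C7-C6 joined by the single bond C8-C7. Its two ends carry different groups: C9 bears a methyl group and one hydrogen, and C6 bears a chlorine atom and one hydrogen. The inner atoms C8 and C7 each bear one hydrogen. The alkyne `[CH:2]#[C:4]C#N` has its triple bond between C4 and C2. C2 is the terminal carbon and bears one hydrogen, and C4 bears the cyano group. The methyl end of the diene is joined to the cyano-bearing alkyne carbon through C9-C4, and the chlorine end to the hydrogen-bearing alkyne carbon through C6-C2. Beyond these two new bonds, four bonds change in order. C9-C8 drops to a single bond, and C7-C6 drops to a single bond. C8-C7 rises to a double bond. C4-C2 drops to a double bond. At the saddle point, the reacting atoms C9, C8, C7, C6, C2 and C4 form a ring of six atoms. In the product `C[C@@H:9]1[CH:8]=[CH:7][C@H:6](Cl)[CH:2]=[C:4]1C#N`, the new six-membered ring carries C9 and C6 as stereocentres, C9 with its methyl group and C6 with its chlorine, and the cyano group stands on the ring double bond at C4. Both barriers are electronic energies in the gas phase, counted from the separated molecules, on geometries from B3LYP-D3(BJ)/def2-SVP. This step's barrier reads 11.2 kcal/mol at B3LYP-D3(BJ)/def2-SVP and 14.2 kcal/mol at B3LYP-D3(BJ)/def2-TZVP, a move by +3.0 kcal/mol. Eight of ten of the 78 steps of its class computed alike show a move between +1.6 kcal/mol and +3.1 kcal/mol, with a median of +2.5 kcal/mol: this step lies inside that span. A next step of this class computed alike: its barrier at B3LYP-D3(BJ)/def2-SVP plus the class's median, give or take 0.9 kcal/mol, is what to expect at B3LYP-D3(BJ)/def2-TZVP: it held in eight of ten or more of these steps. This step's own sum, 13.7 kcal/mol, misses its barrier at B3LYP-D3(BJ)/def2-TZVP by 0.5 kcal/mol: within the allowance; without the median added the miss is 3.0 kcal/mol; this step is itself among the 78 steps counted.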